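Which bonds have to be made and broken, and between which labelled atoms, in `C[C:4]1=[CH:5][C:3](=O)[C@:6]1(C)c1ccoc1>>C/[C:4]([CH:5]=[C:3]=O)=[C:6](/C)c1ccoc1`?

As drawn, from left to right, this step is an electrocyclic ring opening of a cyclobutenone to a vinylketene.

What is the molecule on the left? `C[C:4]1=[CH:5][C:3](=O)[C@:6]1(C)c1ccoc1` is built on a four-membered ring of C3, C5, C4 and C6. C3 is the carbonyl carbon, a double bond joins C4 to C5, and C6 links C3 to C4.

What sits on the ring atoms? C4 bears a methyl group and C5 bears one hydrogen. C6 bears a methyl group and a furan ring, and it is the stereocentre of the reactant.

What is the molecule on the right? `C/[C:4]([CH:5]=[C:3]=O)=[C:6](/C)c1ccoc1` has the furan ring as its only ring: an open chain runs from the oxygen on C3 through C5 and C4 to C6.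

Which bonds differ between the two sides? C3-C6 breaks, and no new pair of atoms is bonded. C3-C5 rises to a double bond, C4-C6 rises to a double bond, and C5-C4 drops to a single bond.

How does the product stand as drawn? Its two methyl groups lie trans across the C4-C6 double bond, and C6 is no longer a stereocentre.

By reaction energy is meant the difference between the minima at the two ends of the path; the two levels differ in how the energy is computed, not in the structures: the geometries are those of B3LYP-D3(BJ)/def2-SVP; electronic energies in the gas phase are used throughout.

The reaction energy of this step is 0.6 kcal/mol at B3LYP-D3(BJ)/def2-SVP, -1.6 kcal/mol at B3LYP-D3(BJ)/def2-TZVP, a shift of -2.2 kcal/mol; so the reaction energy changes sign with the level.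

Among the 127 steps counted for this class, the same change of level shifts the reaction energy by -1.7 kcal/mol in the median, by -2.2 kcal/mol to -1.0 kcal/mol in eight of ten; this step is among those counted and lies at the lower end of that span.

With a further step of this class in hand, take 1.7 kcal/mol off its reaction energy at B3LYP-D3(BJ)/def2-SVP to estimate the one at B3LYP-D3(BJ)/def2-TZVP, usually to within 0.7 kcal/mol, that span's farthest reach from its median; the margin is on the shift between the two levels alone, not on how accurate either level is.

For this step the rule yields 0.6 kcal/mol less 1.7 kcal/mol, that is -1.1 kcal/mol; at B3LYP-D3(BJ)/def2-TZVP the calculation gives -1.6 kcal/mol; the two values lie 0.5 kcal/mol apart, inside the margin.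

How often such an estimate holds was counted on some computed cases of the class; for further cases it may hold less often.

This step's reaction energy is better taken from ωB97M-V/def2-TZVP, which on the same geometries gives +3.3 kcal/mol. In electronic energy the path therefore ends above its start, not below.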